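What stands between these two small molecules and a five-membered ring? The step as drawn is `CC(C)[C:7]#[N+:6][CH2-:3].COC(=O)[C:4]#[N:2]>>COC(=O)[C:4]1=[N:2][CH2:3][N:6]=[C:7]1C(C)C`. The step drawn here, read from left to right, is a 1,3-dipolar cycloaddition of a nitrile ylide to a cyano group. Partner A is `[CH2-:3][N+:6]#[C:7]C(C)C`, which bears C3, N6 and C7, and partner B is `COC(=O)[C:4]#[N:2]`, which bears N2 and C4.

Reading the drawing atom by atom, two bonds have to form: C7-C4 and C3-N2. C7 carries the isopropyl group and is bonded to N6. C3 is the methylene end of partner A, also attached to N6, and it bears two hydrogens and no other substituent. On partner B, C4 carries the ester group, while N2 is the bare terminal atom of the cyano group. The triple bonds C4-N2 and N6-C7 appear as double bonds in the product, where the ring runs through C4, N2, C3, N6 and C7.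

The drawing leaves several questions open. Does the path pass through an intermediate on its way from the complex of the two partners to the ring? What do the two new links look like at the saddle point? What does each partner pay to get there?

As for the path, along the path the bonds change in one stage. The saddle point has a single imaginary frequency of 262i cm-1 and lengths of 2.25 Å for C7-C4 and 2.43 Å for C3-N2 at the transition state. The finished ring has C7-C4 at 1.50 Å at the product end of the path and C3-N2 at 1.45 Å.

Lengths alone leave open how much of each new bond exists. For that measure, charges are IAO charges and bond orders are Wiberg bond orders in the IAO basis, at B3LYP-D3(BJ)/def2-SVP. The bond order of C7-C4 at the transition state, 0.25, and that of C3-N2, 0.21, are about the same. In terms of progress, the two forming bonds have made 21% of their change in bond order on average at the transition state, and the transition state is early. The bonds already in place at that point stand as C4-N2 with a bond order of 2.59 at the transition state and C3-N6 with a bond order of 1.52.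

What happens to the charge at the two ends of the C3-N2 link? The calculation places C3 with a charge of -0.26 e at the reactant end of the path and C3 with a charge of -0.17 e at the transition state. Its counterpart on partner B shows N2 with a charge of -0.20 e at the reactant end of the path and N2 with a charge of -0.27 e at the transition state.

The cost of reaching this shape comes next. Here the level is ωB97M-V/def2-TZVP//B3LYP-D3(BJ)/def2-SVP in the gas phase, energies are told in electronic energy and a barrier is measured from the complex of the two partners, save where something else is named. How much does each partner pay? The electronic distortion energy of partner B at B3LYP-D3(BJ)/def2-SVP in the gas phase, 5.1 kcal/mol, is smaller than that of partner A, 11.2 kcal/mol. Set beside these costs stands an electronic interaction energy of -19.8 kcal/mol between the two distorted partners at the transition state at B3LYP-D3(BJ)/def2-SVP in the gas phase.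

How high, then, is the saddle point? The calculation gives a 6.4 kcal/mol barrier above the complex of the two partners, in electronic energy at ωB97M-V/def2-TZVP//B3LYP-D3(BJ)/def2-SVP in the gas phase. Where does the step end? The path closes with a -64.6 kcal/mol reaction energy between the minima at the two ends of the path, in electronic energy at ωB97M-V/def2-TZVP//B3LYP-D3(BJ)/def2-SVP in the gas phase.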